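`Br/[CH:6]=[CH:8]/[CH:3]=[CH2:4].C1CC1[CH:5]=[O:2]`

The bonds change in a ring of six atoms: C6, C8, C3 and C4 of the diene `[CH2:4]=[CH:3]/[CH:8]=[CH:6]/Br`, and C5 and O2 of the aldehyde `[O:2]=[CH:5]C1CC1`. C6-C5 forms and C4-O2 forms. C8-C3 rises to a double bond, while C6-C8 drops to a single bond, C3-C4 drops to a single bond, and C5-O2 drops to a single bond. The bromine stays on C6 and the cyclopropyl group on C5, and the transition state has the exo shape. The product is `Br[C@@H]1C=CCO[C@H]1C1CC1`.

How high is the saddle point, and what exactly is being quoted when one number is called the barrier? A convention comes before any answer: what follows is electronic energy at ωB97M-V/def2-TZVP on geometries from B3LYP-D3(BJ)/def2-SVP in the gas phase wherever nothing else is named, with each barrier counted from the separated molecules.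

In that convention the calculation finds a barrier in electronic energy above the separated molecules at ωB97M-V/def2-TZVP//B3LYP-D3(BJ)/def2-SVP in the gas phase that comes to 27.9 kcal/mol.

What does the motion of the nuclei add? Zero-point energy is the vibrational energy that a molecule keeps even in its lowest vibrational state. With it included, the same saddle point shows a barrier in electronic energy with zero-point energy above the separated molecules at ωB97M-V/def2-TZVP//B3LYP-D3(BJ)/def2-SVP in the gas phase that comes to 29.9 kcal/mol.

And with thermal terms? The next kind is a barrier in enthalpy above the separated molecules at ωB97M-V/def2-TZVP//B3LYP-D3(BJ)/def2-SVP in the gas phase that comes to 28.9 kcal/mol.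

What does the step to free energy bring? The harmonic treatment yields a barrier in free energy (harmonic, 1 atm) above the separated molecules at ωB97M-V/def2-TZVP//B3LYP-D3(BJ)/def2-SVP in the gas phase that comes to 43.2 kcal/mol. On the geometry level itself, going from electronic energy to free energy (harmonic, 1 atm) at B3LYP-D3(BJ)/def2-SVP in the gas phase raises the barrier, counted from the separated molecules, by 15.3 kcal/mol.

Does the handling of the low modes matter? Treated that way, the computed value is a barrier in free energy (low modes after Grimme, 1 atm) above the separated molecules at ωB97M-V/def2-TZVP//B3LYP-D3(BJ)/def2-SVP in the gas phase that comes to 43.8 kcal/mol.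

Which standard state is meant? With the other standard state the same treatment has a barrier in free energy (low modes after Grimme, 1 M) above the separated molecules at ωB97M-V/def2-TZVP//B3LYP-D3(BJ)/def2-SVP in the gas phase that comes to 41.9 kcal/mol.

From where else can the count start, if the two molecules meet before the bonds change? For that other starting point the optimised structures give a barrier in electronic energy above the complex of the two partners at ωB97M-V/def2-TZVP//B3LYP-D3(BJ)/def2-SVP in the gas phase that comes to 30.3 kcal/mol.

What becomes of the free energy with this zero? The answer is a barrier in free energy (low modes after Grimme, 1 atm) above the complex of the two partners at ωB97M-V/def2-TZVP//B3LYP-D3(BJ)/def2-SVP in the gas phase that comes to 33.8 kcal/mol.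

How far apart do the two zeros lie on the geometry level? There, counted from the complex of the two partners the barrier in electronic energy at B3LYP-D3(BJ)/def2-SVP in the gas phase is 4.1 kcal/mol higher than counted from the separated molecules. One caution: in a basis of this size each partner borrows the other's basis functions once the two are close, which lowers the complex and the transition state by a few kcal/mol against the separated molecules (basis-set superposition).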